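`C[CH:7]=[N+:2]=[N-:8].C[C:5]#[C:6]c1ccccn1`

Two new bonds have to form, C7-C5 and N8-C6, as drawn in `C[CH:7]=[N+:2]=[N-:8].C[C:5]#[C:6]c1ccccn1>>C[C@@H:7]1[N:2]=[N:8][C:6](c2ccccn2)=[C:5]1C`. No bond is drawn as breaking: every atom stays joined to the neighbours it had in its own molecule. The diazo carbon C7 carries a methyl group and a hydrogen, N2 is the central nitrogen and N8 is the terminal one. In the alkyne, C5 carries a methyl group and C6 carries the pyridine ring, through the ring carbon next to the ring nitrogen.

C7 joins C5 and N8 joins C6, so a ring of five atoms closes: C7, N2, N8, C6 and C5. In that ring C7-N2 drops to a single bond, and C5-C6 is drawn double where the alkyne has it triple. N2 and N8 stand joined by a double bond in the drawn ring. The pyridine ring and the two methyl groups stay outside the ring as substituents, on C6, C5 and C7. As drawn, from left to right, this step is a 1,3-dipolar cycloaddition of a diazo compound to an alkyne.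

Three matters stay open: where on the path the top of the climb lies, how high that top stands, and in what order the two new bonds form. Two conventions hold for all that comes. Energies are given in electronic energy at B3LYP-D3(BJ)/def2-SVP in the gas phase and a barrier is counted from the complex of the two partners, unless something else is named. Bond orders are Wiberg bond orders in the IAO basis.

Where does the transition state lie? The transition state lies at 29% of the stretch of the path in which the bonds change. Look at C7-C5 and N8-C6 there: 29% of the way along the stretch of the path in which the bonds change, the electronic energy at B3LYP-D3(BJ)/def2-SVP in the gas phase lies 19.6 kcal/mol above the complex of the two partners; C7-C5 measures 2.20 Å (bond order 0.32), N8-C6 measures 2.45 Å (0.19).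

How far have the bond changes come at that saddle point? Judged by how far the bond changes have come at the transition state, 25% on average (under 40% early, over 60% late), the transition state is early; the per cent of the stretch says where it lies on the way, which is another measure.

How high is the climb to the transition state? In the calculation it comes out as a 19.6 kcal/mol barrier at B3LYP-D3(BJ)/def2-SVP in the gas phase, in electronic energy, above the complex of the two partners. Beside it stands a 20.5 kcal/mol barrier at ωB97M-V/def2-TZVP//B3LYP-D3(BJ)/def2-SVP in the gas phase, in electronic energy, above the complex of the two partners.

Do C7-C5 and N8-C6 change together, or one after the other? Along the path C7-C5 changes before N8-C6. C7-C5 reaches half of its change at 39% of the stretch of the path in which the bonds change, and N8-C6 reaches half of its change at 61% of that stretch. Along the path the bonds change in one stage.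

Turn then to C7-C5 and N8-C6 once more: 97% of the way along the stretch of the path in which the bonds change, the electronic energy at B3LYP-D3(BJ)/def2-SVP in the gas phase lies 31.0 kcal/mol below the complex of the two partners; C7-C5 measures 1.53 Å (bond order 0.98), N8-C6 measures 1.58 Å (0.96). The path goes on beyond the point at 97% of that stretch: the energy there is still 21.3 kcal/mol above the minimum at the product end of the path. The calculation gives a -52.3 kcal/mol reaction energy at B3LYP-D3(BJ)/def2-SVP in the gas phase, in electronic energy, between the minima at the two ends of the path.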